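The reactant is an allyl vinyl ether: an oxygen joins an isopropenyl group to a carbon that also carries a trimethylsilyl group and a vinyl group. The labelled reaction is `C[Si](C)(C)[C@@H:2]([CH:4]=[CH2:7])[O:6][C:8](C)=[CH2:3]>>C[Si](C)(C)/[CH:2]=[CH:4]/[CH2:7][CH2:3][C:8](C)=[O:6]`. On the product side stand a methyl ketone and a vinylsilane. One bond forms, C3-C7, between the two methylene ends, and one bond breaks, O6-C2, at the carbon next to silicon. The reacting atoms form a ring of six at the transition state, boat in shape.

Reactant end of the path, transition state, product end: in that order, the Wiberg orders (IAO basis, at B3LYP-D3(BJ)/def2-SVP) of the bonds that change: C3-C7 0.00, 0.25, 0.98; O6-C2 0.93, 0.40, 0.00; C8-O6 1.05, 1.35, 1.88; C2-C4 1.03, 1.36, 1.93; C3-C8 1.82, 1.52, 0.98; C4-C7 1.94, 1.59, 1.03.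

O6-C2 ties the ether oxygen to the silyl-bearing carbon, and C3-C7 links the methylene end of the isopropenyl group with the methylene end of the vinyl group; in the calculation, of the bonds that form or break, O6-C2, which breaks, has come furthest at the transition state, 57% of its change in bond order, and C3-C7, which forms, least, 25%. In the mode that belongs to the single imaginary frequency of 346i cm-1 at the transition state, C3-C7 has the largest share of the stretching of the two forming and breaking bonds: 53%.

In e, and once more in the order reactant end of the path, transition state, product end, the labelled atoms bear these IAO charges, at B3LYP-D3(BJ)/def2-SVP: C3 -0.41, -0.34, -0.29; C8 0.22, 0.28, 0.39; O6 -0.35, -0.45, -0.40; C2 -0.18, -0.26, -0.43; C4 -0.13, -0.16, -0.10; C7 -0.31, -0.21, -0.23.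

O6 is the ether oxygen of the reactant and the carbonyl oxygen of the product, with the methyl-bearing C8 on one side and the silyl-bearing C2 on the other, and the largest shift toward negative charge among the labelled atoms on the way to the transition state is O6's: 0.10 e. About half of the shift in charge on the labelled atoms is done by the transition state. Reactant end of the path, transition state, product end: in that order, the sum of the Wiberg orders of the changing bonds that end at one atom: O6 (O6-C2 and C8-O6): 1.98, 1.75, 1.88, the transition state's the lowest of the three.

For this shift of the allyl group from oxygen to carbon the calculation finds a barrier in electronic energy above the reactant at its lowest located minimum at ωB97M-V/def2-TZVP//B3LYP-D3(BJ)/def2-SVP in the gas phase that comes to 32.5 kcal/mol.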